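How high is the barrier for this step? I start with the drawing, and I read it slowly.

`[CuH:4]<-1(<-[C]2N(c3c(cc(C)cc3C)C)C=CN2c2c(cc(cc2C)C)C)<-[CH2:2]=[CH:1]1CN1CC(C)([C@H](CC1)CNCc1c2ccccc2ncc1)C>>[Cu:4](<-[C]1N(C=CN1c1c(cc(C)cc1C)C)c1c(cc(cc1C)C)C)[CH2:2][CH2:1]CN1CC[C@@H](C(C)(C)C1)CNCc1c2c(ncc1)cccc2`

The change drawn is an insertion of an alkene into a copper-hydrogen bond that leaves copper on the end carbon. What sits on the metal? The ligands on Cu4 at the start include a dimesityl imidazolylidene carbene. Cu4 also carries H4, and it holds the alkene C1-C2 side-on. C2 is a bare methylene. C1 carries a tail that ends in a fused aromatic ring system. I see a secondary amine and a saturated nitrogen ring along that tail as well. Did any of these groups get a turn? No other reactive group of the molecule was examined.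

Which atoms move? As drawn, C1-H4 forms while Cu4-H4 and Cu4-C1 break. The drawn end keeps the carbene on Cu4, and C1 is a saturated carbon there.

The drawing leaves me some questions. Which way does the hydrogen add? The direction of addition was set by the drawing and not found by the calculation, and the direction with Cu4 on C1 is not told here. Which spin state do I work with? The complex was treated as a singlet at all three points.

I need a footing before I read any shape. The neural network potential OrbMol v2 produced geometries and energies; the potential was trained to reproduce ωB97M-V/def2-TZVPD, and geometries and energies carry a correction from a small network, which learned at that level from related steps but from none that leave copper on the end carbon. I follow H4 first, on the metal side. Cu4-H4 is 1.57 Å at the start and 1.63 Å at the saddle. Then I look at the carbon that receives it. C1-H4 is 1.60 Å in the transition structure. What does the other bond from that carbon to copper do? Cu4-C1 is 2.02 Å both at the start and at the transition state. The alkene has its own part to tell. C1-C2 moves from 1.38 Å at the start to 1.44 Å in the transition structure. What can I say about the shape at the end? No bond lengths are quoted for the end, as too few were checked.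

Now I turn to the energies. Gas-phase electronic energy is meant, counted from the starting minimum. My answer to the opening question is a climb of 14.3 kcal/mol to the saddle point. A single starting conformer lies behind the barrier. Where does the step finish? Counted from the start, the final form is 19.8 kcal/mol lower. What about the vibration of the travelling hydrogen? Zero-point energy is not part of the electronic energies, and a hydrogen moves in this step. And what about the rest of the cycle? The remaining steps of the cycle were not calculated.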